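`C[C:8](C)=[C:2]=O.O=[C:3]=[CH:1]c1cccs1>>C[C:8]1(C)[C:2](=O)[CH:1](c2cccs2)[C:3]1=O`

`C[C:8](C)=[C:2]=O.O=[C:3]=[CH:1]C(F)(F)F>>C[C:8]1(C)[C:2](=O)[CH:1](C(F)(F)F)[C:3]1=O`

The two reactions shown share their class: either one, taken from left to right as drawn, is a [2+2] cycloaddition of two ketenes to a cyclobutane-1,3-dione.

One group tells the two drawings apart: where the 2-thienyl member carries a 2-thienyl ring, the trifluoromethyl member carries a trifluoromethyl group. Left-hand side of each member: two separate ketenes. One of them is identical in both members: C8 bears two methyl groups and is double-bonded to C2, and C2 is double-bonded to its oxygen. In the other ketene, C3 is double-bonded to its oxygen and to C1, and C1 bears one hydrogen and the varied group. Right-hand side of each member: one molecule, a four-membered ring with two ketone carbonyl groups on opposite corners. Read around the ring, its atoms are C8, C2, C1, C3. Two bonds are new on the right-hand side: C8-C3 forms and C2-C1 forms. C8-C2 drops to a single bond, and C1-C3 drops to a single bond. Note for later: the varied group stands directly on C1, an atom whose bonds change. On the left-hand side that atom is the ketene carbon bonded to C3; on the right-hand side it is the ring carbon between C2 and C3.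

Either member's reaction energy is a difference between the separate, relaxed molecules of the two sides: right-hand side less left-hand side; only the level changes; the reaction energies stay electronic and in the gas phase; the same structures, those optimised at B3LYP-D3(BJ)/def2-SVP, are used at both levels; lower means further towards the negative; at 1.0 kcal/mol or less apart, two reaction energies are too close to call.

At B3LYP-D3(BJ)/def2-SVP, -28.9 kcal/mol is computed as the reaction energy of the 2-thienyl member, -29.9 kcal/mol as that of the trifluoromethyl member; the two differ by 1.0 kcal/mol: too close to call.

At ωB97M-V/def2-TZVP the 2-thienyl member shows a reaction energy of -30.2 kcal/mol, the trifluoromethyl member one of -29.1 kcal/mol: the 2-thienyl member is lower in reaction energy by 1.1 kcal/mol.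

Subtracting the 2-thienyl member's reaction energy from the trifluoromethyl member's gives the energy of a formal exchange: the trifluoromethyl member's reaction forwards, the 2-thienyl member's backwards.

The step from B3LYP-D3(BJ)/def2-SVP to ωB97M-V/def2-TZVP changes the reaction energy of the 2-thienyl member by -1.3 kcal/mol and that of the trifluoromethyl member by +0.8 kcal/mol; the difference between the two changes by 2.1 kcal/mol, from -1.0 kcal/mol to +1.1 kcal/mol.

Within the class (31 counted pairs from 32 reactions), a reaction energy shifts by 0.6 kcal/mol in the median, a difference by 0.7 kcal/mol (sizes only); eight in ten differences change by 1.4 kcal/mol at most; 25 pairs can be ranked at B3LYP-D3(BJ)/def2-SVP, and at ωB97M-V/def2-TZVP the ranking is unchanged in 24, reversed in none and lost, as too close, in 1; the pairs counted for the class include this pair.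

If a pair is a new one of this class, the difference at B3LYP-D3(BJ)/def2-SVP serves as the estimate at ωB97M-V/def2-TZVP, to within 1.4 kcal/mol eight times out of ten; of the 25 ranked pairs the ranking survives in 24; here the difference is no steadier than a single reaction energy, whose median shift is 0.6 kcal/mol against 0.7 kcal/mol; whether either level is right in itself, these counts do not say.

Held against that rule, this pair's difference changes by 2.1 kcal/mol, outside the rule's 1.4 kcal/mol; the call is too close at B3LYP-D3(BJ)/def2-SVP; at ωB97M-V/def2-TZVP the lower reaction energy belongs to the 2-thienyl member.

How often such an estimate holds was counted on some computed cases of the class; for further cases it may hold less often.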